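On the left of `[O:1]=[C:4]=[CH2:7].[H]/N=[CH:5]\[NH2:2]>>[H]/N=[CH:5]\[CH2:7][C:4](=[O:1])[NH2:2]` stand two molecules, and the groups at their reacting atoms can be read directly: C4 carries a doubly bonded oxygen, O1, and is doubly bonded to the methylene end C7; C5 carries an amino group through N2, a hydrogen and a doubly bonded imine nitrogen. A carbon-carbon bond forms, a carbon-nitrogen bond forms, a carbon-nitrogen bond breaks and a carbon-carbon double bond becomes a single bond: this pattern the step shares with the other members of its class, steps that start from two molecules, all from a public data set, all recomputed at one level. Membership goes by the changing bonds and by which of them share an atom, not by what else the molecules bear; the largest member has 10 non-hydrogen atoms. The partner holding C4 is ketene, a chain of three non-hydrogen atoms, O1, C4 and C7, with C4 at its centre and two hydrogens on C7. The other molecule is formamidine, in which the single carbon C5 stands between two nitrogens: N2 bears two hydrogens, and the imine nitrogen bears one. In the step, C7-C5 forms and C4-N2 forms, and N2-C5 breaks and C7-C4 drops to a single bond. At the saddle point C7, C4, N2 and C5 make up a ring of four atoms, and O1 lies outside it. The product is an open chain with two new bonds: C4 now bears N2 as the amino nitrogen of a primary amide group, C5 bears C7 where it bore N2, and C7 is a methylene link between the amide carbon and the imine carbon. In this class two molecules meet at the saddle point; level, geometries and harmonic frequencies: B3LYP-D3(BJ)/def2-SVP, gas phase; both barriers count from the separated molecules. The energy that vibrations keep at absolute zero, the zero-point energy, differs between starting point and saddle point: that difference is added to the electronic barrier. With zero-point energy the barrier of this step reads 42.5 kcal/mol, in electronic energy 40.4 kcal/mol: they differ by the correction, +2.1 kcal/mol. 210 steps of the class are counted: their median correction is +1.1 kcal/mol, and four of five run from +0.3 kcal/mol to +1.9 kcal/mol; this step's correction lies over that range. For a further step of the class: its electronic barrier plus 1.1 kcal/mol, margin 0.8 kcal/mol: enough in at least four of five counted steps. This step's own sum, 41.5 kcal/mol, misses the computed 42.5 kcal/mol by 1.0 kcal/mol: outside the margin.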